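Good morning, and eyes on the board: `CS[C:7]([O:4][CH2:8][C:3](C(F)F)=[CH2:1])=[S:6]>>CS[C:7](=[O:4])[S:6][CH2:1][C:3](C(F)F)=[CH2:8]`.

The forecaster reasoned that a thiocarbonyl giving way to a more stable carbonyl should make this step clearly exergonic. It expected a transition state on the early side from that thought.

Before we follow that thought, read the drawing with me. What is joined to what? C7 carries a methylthio group, a double bond to S6 and a single bond to O4. O4 is bonded to C8, C8 is bonded to C3, and C3 carries the difluoromethyl group and a double bond to C1. Which bonds must change? S6-C1 forms and O4-C8 breaks. C7-O4 rises to a double bond and S6-C7 drops to a single bond. C8-C3 rises to a double bond and C3-C1 drops to a single bond. Six atoms make up the ring of reacting atoms: O4, C8, C3, C1, S6 and C7. The transition state has the boat shape.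

The step drawn here, read from left to right, is a concerted [3,3] rearrangement of an O-allylic thiono compound to the S-allylic thiolo compound.

So how high should the barrier be? The forecaster reasoned that the boat would eclipse the two termini and, mistakenly, that it would bring the lone pairs on O4 and S6 closer together, when in fact both atoms are bonded to C7 and stand about as far apart in a chair as in a boat. It judged that this arrangement would cost energy against the chair alternative. The forecaster argued that the difluoromethyl group on C3 would withdraw electrons. It reasoned that this group would slightly disfavour the partial positive character along the allyl fragment as O4 departs, so the barrier should be nudged upward. The forecaster thought that the methylthio group on C7 would donate into the thiocarbonyl and make S6 a reasonable nucleophile, which should keep the reaction feasible. It inferred a figure for the barrier from these points.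

And what about the two bonds that form and break? The forecaster reasoned that the breaking carbon-oxygen bond would be stretched only moderately. It reasoned that the forming carbon-sulfur bond would stay long, given the larger radius of sulfur and the early character of the transition state.

Now let us turn to the calculation, beginning with the energies. Energies are given in free energy (harmonic, 1 atm) at ωB97M-V/def2-TZVP//B3LYP-D3(BJ)/def2-SVP in the gas phase, unless something else is named, and a barrier is counted from the minimum at the reactant end of the path. How high is the climb? The computed path has a barrier of 28.0 kcal/mol in free energy (harmonic, 1 atm) above the minimum at the reactant end of the path at ωB97M-V/def2-TZVP//B3LYP-D3(BJ)/def2-SVP in the gas phase. The blind forecast of 31.0 kcal/mol for the barrier in free energy (harmonic, 1 atm) above the minimum at the reactant end of the path at ωB97M-V/def2-TZVP//B3LYP-D3(BJ)/def2-SVP in the gas phase was 3.0 kcal/mol too high. And what separates the two ends of the path? The calculation places a -16.1 kcal/mol reaction energy in free energy (harmonic, 1 atm) between the minima at the two ends of the path at ωB97M-V/def2-TZVP//B3LYP-D3(BJ)/def2-SVP in the gas phase on this step.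

Next, take the bond that breaks. The optimised structures have O4-C8 at 1.44 Å at the reactant end of the path and O4-C8 at 1.84 Å at the transition state. The forecast of 2.05 Å for O4-C8 was 0.21 Å too long. What about the bond that forms? For this one the calculation has S6-C1 at 1.84 Å at the product end of the path and S6-C1 at 2.47 Å at the transition state. The forecast of 2.55 Å for S6-C1 was 0.08 Å too long, which counts as a hit.

Lengths are one measure, and you can also ask about the electrons shared between the atoms. Bond orders are Wiberg bond orders in the IAO basis and charges are IAO charges, at B3LYP-D3(BJ)/def2-SVP. The two bonds named in the drawing show an S6-C1 bond order of 0.39 at the transition state and an O4-C8 bond order of 0.47. The bonds at C7 show a C7-O4 bond order of 1.43 and an S6-C7 bond order of 1.33. The allyl carbons show a C8-C3 bond order of 1.30 and a C3-C1 bond order of 1.47.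

How does the path run? Along the path the bonds change in one stage. The calculation assigns a synchronicity of 0.91 at the transition state. And where on the path does the transition state stand? S6-C1 has made 40% of its change in bond order at the transition state. O4-C8 has made 48% of its change in bond order. On average the two forming and breaking bonds stand at 44% of their change in bond order. The blind forecast that the transition state would be early does not hold: this is a central transition state.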